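Student: How high is the barrier for moving the hydrazino nitrogen from carbon to the oxime nitrogen in this molecule, and what does the transition state look like?

Tutor: Let us begin with what a forecaster had to work with. It saw the two drawn structures, the list of bonds that change, and the name of the method and the medium. It saw no energy, no length and no bond order from the calculation. The reactant is `[H]/[N:9]=[C:4](/[CH:7]=[N:1]\O)[NH:6]N` and the product is `N[NH:6][N:1](O)[CH:7]=[C:4]=[NH:9]`.

Read the structures yourself. In the reactant N6 is attached to C4, and C4 carries the imine nitrogen N9 and the carbon C7. C7 is doubly bonded to N1, which bears the hydroxyl group. In the product N6 sits on N1. The N6-N1 bond forms, and the N6-C4 bond breaks. C4-C7 rises to a double bond, and C7-N1 drops to a single bond. The migrating nitrogen travels from one end of the chain C4, C7, N1 to the other, so the reacting atoms N6, C4, C7 and N1 close a ring of four atoms at the transition state.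

Now the forecast. The forecaster reasoned that a shift of this kind across a conjugated unit would be orbitally awkward. It thought that the lone pair on the migrating nitrogen would ease the passage somewhat. It also expected repulsion between lone pairs while the new bond is built between two nitrogens. The forecaster judged the reactant to be stabilised by conjugation and the product to be an unusual arrangement, so it expected the step to cost energy overall. From that the forecaster inferred that the saddle point should lie close to the product side. It expected the barrier to be that of a constrained shift in which a strong bond is given up and no equally strong one would be won in return. For the geometry the forecaster pictured a bridging nitrogen roughly between the two ends of the chain, and it expected the breaking bond to be stretched somewhat beyond the forming one.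

Turn to the computed geometry, starting with the new bond. The optimised saddle point has N6-N1 measuring 1.84 Å at the transition state, on its way to N6-N1 measuring 1.40 Å at the product end of the path. The blind forecast of 1.90 Å for N6-N1 at the transition state was 0.06 Å too long, which counts as a hit. The other partial bond starts with N6-C4 measuring 1.37 Å at the reactant end of the path, and the saddle point shows N6-C4 measuring 1.57 Å at the transition state. On this second distance, the forecast of 2.02 Å for N6-C4 was 0.45 Å too long.

Lengths tell only part of how far a bond has come, and bond orders tell the rest. A word on terms: by bond order is meant the Wiberg bond order in the IAO basis, by charge the IAO charge, at B3LYP-D3(BJ)/def2-SVP. The structure carries an N6-N1 bond order of 0.58 at the transition state and an N6-C4 bond order of 0.79. Expressed as progress, N6-N1 has covered 56% of the way to its product bond order, while N6-C4 has covered 32% of the way to its product bond order. In the calculation, the two forming and breaking bonds have made 44% of their change in bond order on average. The motion along the reaction coordinate belongs to a single imaginary frequency of 497i cm-1, and within it N6-N1 makes up 97% of the stretching of the two forming and breaking bonds in the imaginary mode. As to where the saddle point lies on the path, the blind forecast that the transition state would be late does not hold: the saddle point is central.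

What remains is your question about the height. A convention comes in front of the energies: what follows is electronic energy at ωB97M-V/def2-TZVP on geometries from B3LYP-D3(BJ)/def2-SVP in the gas phase wherever nothing else is named, with each barrier counted from the minimum at the reactant end of the path. Between the two minima lies a 40.6 kcal/mol reaction energy in electronic energy between the minima at the two ends of the path at ωB97M-V/def2-TZVP//B3LYP-D3(BJ)/def2-SVP in the gas phase. The climb to the four-membered saddle point comes out as a barrier in electronic energy above the minimum at the reactant end of the path at ωB97M-V/def2-TZVP//B3LYP-D3(BJ)/def2-SVP in the gas phase that comes to 80.7 kcal/mol. The blind forecast of 56.0 kcal/mol for the barrier in electronic energy above the minimum at the reactant end of the path at ωB97M-V/def2-TZVP//B3LYP-D3(BJ)/def2-SVP in the gas phase was 24.7 kcal/mol too low.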